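The bonds to be made and broken are read from the labelled reaction `[N-:6]=[N+:4]=[O:8].Fc1ccc(C[C:1]#[CH:7])cc1>>Fc1ccc(C[c:1]2[n:6][n:4][o:8][cH:7]2)cc1`. The step drawn here, read from left to right, is a 1,3-dipolar cycloaddition of nitrous oxide to an alkyne. Two bonds form: O8-C7 joins the oxygen end of nitrous oxide to the terminal carbon of the alkyne, and N6-C1 joins its nitrogen end to the internal carbon. No bond between labelled atoms is gone on the product side. Nitrous oxide, `[N-:6]=[N+:4]=[O:8]`, is a chain of three atoms with N4 at its centre, drawn with two double bonds, a formal negative charge on N6 and a formal positive charge on N4. O8 carries no formal charge. The alkyne `[CH:7]#[C:1]Cc1ccc(F)cc1` has one triple bond, between C1 and C7. C7 bears a hydrogen. C1 bears a methylene group that links it to a benzene ring, and that ring has a fluorine para to the methylene. The product `Fc1ccc(C[c:1]2[cH:7][o:8][n:4][n:6]2)cc1` is one molecule with a five-membered ring, drawn without formal charges, and its ring holds one oxygen, two nitrogens and two carbons. C7-C1, a triple bond on the left, is a ring bond on the right, as are O8-N4 and N4-N6, double bonds on the left. The class is one in which two molecules become one; a reaction energy here is the product side's energy less the reactant side's, taken between the separate, relaxed molecules of the two sides; everything here is at B3LYP-D3(BJ)/def2-SVP in the gas phase, the geometries and harmonic frequencies too. For this step the calculation gives a reaction energy of -45.8 kcal/mol in electronic energy and of -42.1 kcal/mol with zero-point energy: its correction is +3.7 kcal/mol. Zero-point energy is what vibrations hold even at absolute zero; one molecule made from two has more vibrations than the two had together. Class aside, over 22,029 computed steps in which two molecules become one, none larger than 28 non-hydrogen atoms, the median of the corrections is +4.5 kcal/mol and four in five fall between +3.4 kcal/mol and +5.6 kcal/mol; for a step whose class is not counted, that gives: electronic reaction energy plus 4.5 kcal/mol, margin 1.1 kcal/mol. That count is mostly of cycloadditions, though, and a whole class of any kind can lie outside its margin. Within the class, over 56 counted steps, the correction has its median at +3.5 kcal/mol; +3.2 kcal/mol to +3.9 kcal/mol holds four of five; the step told here stands inside that range. To estimate the reaction energy with zero-point energy of a further step of this class, add 3.5 kcal/mol to its electronic reaction energy and allow 0.4 kcal/mol, as far as that range reaches from the median; such a margin covers the correction alone and says nothing of how accurate either reaction energy is. For this step the coarser estimate is -41.3 kcal/mol, the computed value -42.1 kcal/mol: 0.8 kcal/mol away, inside the coarser rule's margin of 1.1 kcal/mol. By the class's median, -45.8 kcal/mol plus 3.5 kcal/mol, the estimate for this step is -42.3 kcal/mol: a gap of 0.2 kcal/mol to the computed -42.1 kcal/mol, inside the class's margin of 0.4 kcal/mol; on this step the class's rule is the closer of the two.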